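`CC(=O)O/[CH:9]=[CH:2]/[CH:1]=[CH2:3].CO/[CH:7]=[CH:8]/C#N`

I start with the ring in which the bonds change. Six reacting atoms make it up: C3, C1, C2, C9, C7 and C8. I write the step down and read them off: `CC(=O)O/[CH:9]=[CH:2]/[CH:1]=[CH2:3].CO/[CH:7]=[CH:8]/C#N>>CO[C@H:7]1[C@@H:9](OC(C)=O)[CH:2]=[CH:1][CH2:3][C@@H:8]1C#N`.

The step drawn here, read from left to right, is a Diels-Alder reaction.

Now the structures, atom by atom. The acetate oxygen sits on C9, the methoxy group on C7, the cyano group on C8. Two bonds form: C3-C8 and C9-C7. C1-C2 rises to a double bond. C2-C9 drops to a single bond. C3-C1 drops to a single bond. C8-C7 drops to a single bond. The transition state I am looking at is the exo one, with cyano as the reference group. That is the whole change, and I commit to it.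

Now the open questions. How high is this saddle point? Which number earns the name "the barrier"? How far does that number move from one kind of energy to the next? Where does the step end?

I need a convention before any number. Energies are given in electronic energy at ωB97M-V/def2-TZVP//B3LYP-D3(BJ)/def2-SVP in the gas phase and a barrier is counted from the separated molecules, unless something else is named.

I begin with the bare quantity. The saddle point stands at a barrier of 26.1 kcal/mol in electronic energy above the separated molecules at ωB97M-V/def2-TZVP//B3LYP-D3(BJ)/def2-SVP in the gas phase.

Zero-point energy is my next stop. Going from electronic energy to electronic energy with zero-point energy at B3LYP-D3(BJ)/def2-SVP in the gas phase raises the barrier, counted from the separated molecules, by 1.5 kcal/mol. The saddle point now stands at a barrier of 27.6 kcal/mol in electronic energy with zero-point energy above the separated molecules at ωB97M-V/def2-TZVP//B3LYP-D3(BJ)/def2-SVP in the gas phase.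

I move on to enthalpy. The calculation has a barrier of 26.8 kcal/mol in enthalpy above the separated molecules at ωB97M-V/def2-TZVP//B3LYP-D3(BJ)/def2-SVP in the gas phase. Going from electronic energy to enthalpy at B3LYP-D3(BJ)/def2-SVP in the gas phase moves the barrier, counted from the separated molecules, by 0.7 kcal/mol: the two values count as about the same.

Free energy is the next kind on my way. The free energy of activation is the difference in Gibbs energy between the transition state and the separated reactants, at a given temperature and standard state. I take the harmonic treatment and find a barrier of 41.0 kcal/mol in free energy (harmonic, 1 atm) above the separated molecules at ωB97M-V/def2-TZVP//B3LYP-D3(BJ)/def2-SVP in the gas phase. Going from electronic energy to free energy (harmonic, 1 atm) at B3LYP-D3(BJ)/def2-SVP in the gas phase raises the barrier, counted from the separated molecules, by 14.9 kcal/mol.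

I turn to the low modes. With the Grimme treatment the step has a barrier of 41.8 kcal/mol in free energy (low modes after Grimme, 1 atm) above the separated molecules at ωB97M-V/def2-TZVP//B3LYP-D3(BJ)/def2-SVP in the gas phase. Going from electronic energy to free energy (low modes after Grimme, 1 atm) at B3LYP-D3(BJ)/def2-SVP in the gas phase raises the barrier, counted from the separated molecules, by 15.7 kcal/mol.

The standard state remains, and I change it now. For the harmonic treatment I write down a barrier of 39.1 kcal/mol in free energy (harmonic, 1 M) above the separated molecules at ωB97M-V/def2-TZVP//B3LYP-D3(BJ)/def2-SVP in the gas phase. Going from electronic energy to free energy (harmonic, 1 M) at B3LYP-D3(BJ)/def2-SVP in the gas phase raises the barrier, counted from the separated molecules, by 13.0 kcal/mol. For the Grimme treatment I write down a barrier of 39.9 kcal/mol in free energy (low modes after Grimme, 1 M) above the separated molecules at ωB97M-V/def2-TZVP//B3LYP-D3(BJ)/def2-SVP in the gas phase. Going from electronic energy to free energy (low modes after Grimme, 1 M) at B3LYP-D3(BJ)/def2-SVP in the gas phase raises the barrier, counted from the separated molecules, by 13.8 kcal/mol.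

That leaves the last question. Where does the step lead? It leads to `CO[C@H]1[C@@H](OC(C)=O)C=CC[C@@H]1C#N`.

The step has a reaction energy that comes to -23.6 kcal/mol in electronic energy between the minima at the two ends of the path at B3LYP-D3(BJ)/def2-SVP in the gas phase.

It shows a reaction energy that comes to -29.5 kcal/mol in electronic energy between the minima at the two ends of the path at ωB97M-V/def2-TZVP//B3LYP-D3(BJ)/def2-SVP in the gas phase.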